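Begin with the drawing, and read off which groups sit at the atoms that react: `CC[C@@:4]1(c2ccc(Br)cc2)[CH2:6][C:2](=O)[O:3]1>>CC[C:4](c1ccc(Br)cc1)=[CH2:6].O=[C:2]=[O:3]`. As drawn, from left to right, this step is a loss of carbon dioxide from a beta-lactone ([2+2] cycloreversion to an alkene).

What do you find at C4? An ethyl group and a para-bromophenyl group share this one ring carbon, and the drawing marks C4 as a stereocentre. What sits next to it? C6 is a methylene carbon with two hydrogens, and C2 is the carbonyl carbon of the lactone, with its carbonyl oxygen outside the ring. O3 is the ester oxygen inside the ring.

How many molecules stand on each side? On the left you have one, a lactone whose ring has four atoms. On the right you have two. One is an alkene, with C6 as its terminal methylene, and here C4 is a stereocentre no longer. The other is carbon dioxide, made up of C2, O3 and the carbonyl oxygen.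

Which bonds are gone? Two bonds break, C6-C2 and C4-O3, and the ring opens into two pieces. What is new on the product side? C6-C4 rises to a double bond. O3-C2 also rises to a double bond.

A single level serves throughout, B3LYP-D3(BJ)/def2-SVP in the gas phase, for geometries and harmonic frequencies too; both reaction energies are taken between the separate, relaxed molecules of the two sides, the reactant side's energy being taken off the product side's; the class is one in which one molecule becomes two; 298.15 K, every species an ideal gas at 1 atm. This step's reaction energy is -7.5 kcal/mol in electronic energy and -20.9 kcal/mol in free energy: a correction of -13.4 kcal/mol. One molecule ends as two, so vibration has turned into free motion: the entropy term alone comes to -11.9 kcal/mol; the remaining -1.5 kcal/mol of the correction comes from zero-point energy and thermal enthalpy. Across all classes, over 8,144 computed steps in which one molecule becomes two (none larger than 24 non-hydrogen atoms), the middle one of the corrections is -15.1 kcal/mol; four in five stay between -17.1 kcal/mol and -13.3 kcal/mol; so a step of no known class is estimated by its electronic reaction energy less 15.1 kcal/mol, with 2.0 kcal/mol as the margin. That margin comes from the steps counted, most of which lose a small molecule, and does not hold for every class: many steps that split a molecule take off about 18 kcal/mol. The 172 steps counted for this class have their median correction at -13.4 kcal/mol, and four in five of the corrections lie between -14.3 kcal/mol and -13.1 kcal/mol; this step's own correction lies inside that range. To estimate the reaction energy in free energy of a further step of this class, take 13.4 kcal/mol off its electronic reaction energy and allow 0.9 kcal/mol, as far as that range reaches from the median; neither margin says how accurate a reaction energy is at this level: each measures the spread of the correction. For this step the count of molecules alone leads to -22.6 kcal/mol, the calculation to -20.9 kcal/mol: a gap of 1.7 kcal/mol, inside the count's margin of 2.0 kcal/mol. With the class's median, -7.5 kcal/mol less 13.4 kcal/mol, the estimate for this step, -20.9 kcal/mol, meets the computed value to the tenth; on this step the class's rule is the closer of the two.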